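`CCS/[CH:8]=[CH:5]/[CH:4]=[CH2:3].FC[CH:1]=[O:6]`

Question: what does an ethylthio group on C8 do to the step that joins a diene to an aldehyde bearing fluorine?

The ring in which the bonds change holds six atoms: C3, C4, C5 and C8 of the diene `C=C/C=C/SCC`, and C1 and O6 of the aldehyde `O=CCF`. The step as drawn for the ethylthio member is `CCS/[CH:8]=[CH:5]/[CH:4]=[CH2:3].FC[CH:1]=[O:6]>>CCS[C@H:8]1[CH:5]=[CH:4][CH2:3][C@@H:1](CF)[O:6]1`. Two bonds form, C3-C1 and C8-O6, and they close the ring of the product `CCS[C@H:8]1[CH:5]=[CH:4][CH2:3][C@@H:1](CF)[O:6]1`. Along the way C1-O6, C3-C4 and C5-C8 drop to single bonds and C4-C5 rises to a double bond. The hydrogen member is the same step with `C=CC=C` as the diene, and its product is `FC[C@@H]1CC=CCO1`.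

The one change is the group on C8: the hydrogen member has hydrogen there, and the ethylthio member has the sulfur of the ethylthio group. C8 is itself a reacting atom, one that gains a bond in this step, the bond to O6. Several questions stand open. How high is the barrier in each member? What happens at the transition state to the new bond on C8? What happens there to the new bond at the other end of the diene, on C3? Where does the step end?

The setting, unless another is named: electronic energy, ωB97M-V/def2-TZVP//B3LYP-D3(BJ)/def2-SVP, the gas phase, with a barrier measured from the separated molecules. In the calculation, going from the hydrogen member to the ethylthio member lowers the barrier in electronic energy above the separated molecules at ωB97M-V/def2-TZVP//B3LYP-D3(BJ)/def2-SVP in the gas phase by 5.6 kcal/mol, from 22.3 kcal/mol to 16.7 kcal/mol.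

Each member's transition state is endo. Start with C8-O6, the new bond on the very atom that carries the group. The optimised structures settle its length: C8-O6 at the transition state of the hydrogen member, 2.06 Å, is shorter than that bond at the transition state of the ethylthio member, 2.33 Å. To follow the bonds beyond their lengths, bond orders are Wiberg bond orders in the IAO basis, at B3LYP-D3(BJ)/def2-SVP. On C8-O6, the share of its change in bond order that C8-O6 has made at the transition state of the ethylthio member, 21%, is smaller than that at the transition state of the hydrogen member, 35%.

Now C3-C1, the new bond at the other end of the diene. In the computed geometries, C3-C1 at the transition state of the hydrogen member, 2.03 Å, is longer than that bond at the transition state of the ethylthio member, 1.89 Å. As for its bond order, the share of its change in bond order that C3-C1 has made at the transition state of the ethylthio member, 55%, is larger than that at the transition state of the hydrogen member, 46%.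

Which of the two new bonds has come further in the ethylthio member? C3-C1 is further along than C8-O6 at the transition state of the ethylthio member. Where does each transition state stand on the path? The transition state of the hydrogen member is central, and the transition state of the ethylthio member is early.

Where does the step end? The reaction energy in electronic energy between the separate, relaxed molecules of the two sides at ωB97M-V/def2-TZVP//B3LYP-D3(BJ)/def2-SVP in the gas phase for the hydrogen member, -29.8 kcal/mol, and that for the ethylthio member, -29.5 kcal/mol, are about the same.

The barrier also has a second reading: the barrier in electronic energy above the separated molecules at B3LYP-D3(BJ)/def2-SVP in the gas phase for the ethylthio member, 9.7 kcal/mol, is lower than that for the hydrogen member, 16.4 kcal/mol.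

Does the barrier go along with the C3-C1 distance at the transition state?

In this pair the lower barrier in electronic energy above the separated molecules at ωB97M-V/def2-TZVP//B3LYP-D3(BJ)/def2-SVP in the gas phase goes with the shorter C3-C1 distance at the transition state.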